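`CC(C)/[CH:6]=[S+:2]/[O-:1].Brc1ccc([C:4]#[CH:9])cc1>>CC(C)[C@H:6]1[S:2][O:1][C:4](c2ccc(Br)cc2)=[CH:9]1`

`CC(C)/[CH:6]=[S+:2]/[O-:1].CC(C)(C)[C:4]#[CH:9]>>CC(C)[C@H:6]1[S:2][O:1][C:4](C(C)(C)C)=[CH:9]1`

Taken from left to right as drawn, the one reaction is a 1,3-dipolar cycloaddition of a sulfine (a thiocarbonyl oxide) to an alkyne and so is the other.

Same in both reactions: the sulfine on the left-hand side. C6 carries an isopropyl group and one hydrogen and is double-bonded to S2; S2 carries O1, with a formal plus charge on S2 and a formal minus charge on O1. Its partner on the left is a terminal alkyne in each case, C4 triply bonded to C9, with one hydrogen on C9.

Right-hand side, for both the 4-bromophenyl member and the tert-butyl member: one neutral five-membered ring, running C6, S2, O1, C4, C9 and back to C6. Two new bonds close that ring: C6-C9 forms and O1-C4 forms. C6-S2 drops to a single bond, and C9-C4 drops to a double bond. The formal charges on S2 and O1 are gone on the right. No pair of atoms bonded on the left comes apart.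

The changed group is the substituent on C4: a 4-bromophenyl group in the 4-bromophenyl member, a tert-butyl group in the tert-butyl member. On the left it sits directly on the alkyne carbon C4. On the right it sits on the same atom, now the ring carbon bonded to O1 and double-bonded to C9. So on both sides the group stands on an atom whose bonds change. The bromine of the 4-bromophenyl member stands further off, on the benzene ring carbon opposite the one bound to C4.

In the solvent model no structure is relaxed again: reactants and products stand as optimised in the gas phase; lower means further towards the negative; at 1.0 kcal/mol or less apart, two reaction energies are too close to call; only the medium changes; the reaction energies stay electronic and at B3LYP-D3(BJ)/def2-SVP; for both members the reaction energy is taken between the separate, relaxed molecules of the two sides, right-hand side less left-hand side.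

The reaction energies in the gas phase are -67.2 kcal/mol (the 4-bromophenyl member) and -68.4 kcal/mol (the tert-butyl member): a difference of 1.2 kcal/mol, and the tert-butyl member lies lower.

In a conductor-like polarizable continuum model of acetonitrile the 4-bromophenyl member shows a reaction energy of -62.3 kcal/mol, the tert-butyl member one of -63.0 kcal/mol; with a difference of 0.7 kcal/mol no lower member is named.

The tert-butyl member's reaction energy less the 4-bromophenyl member's equals the energy of an exchange on paper, in which the tert-butyl member's reaction runs forwards and the 4-bromophenyl member's backwards.

The step from the gas phase to the conductor-like model of acetonitrile changes the reaction energy of the 4-bromophenyl member by +4.9 kcal/mol and that of the tert-butyl member by +5.4 kcal/mol; the difference was -1.2 kcal/mol and becomes -0.7 kcal/mol: a change of 0.5 kcal/mol.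

The count for this class covers 566 pairs built from 461 reactions: the median shift of a reaction energy is 4.7 kcal/mol in size, the median change of a difference 0.5 kcal/mol; eight in ten differences change by 1.0 kcal/mol or less; for the 435 pairs that can be ranked in the gas phase, the ranking in the conductor-like model of acetonitrile is the same in 411, reversed in 1 and too close to call in 23; that count includes this pair.

Looking ahead to the next pair of this class, the difference in the conductor-like model of acetonitrile can be put equal to the one in the gas phase, a rule that is off by 1.0 kcal/mol or less eight times out of ten; in 411 of the 435 ranked pairs the lower member stays the same; the 0.5 kcal/mol of a difference compares with 4.7 kcal/mol for a reaction energy on its own: at least double; what is measured is the change of medium, not the error of the continuum model.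

This pair: a change of 0.5 kcal/mol in the difference, within the 1.0 kcal/mol that covers eight pairs in ten; and a ranking is possible in the gas phase (the tert-butyl member lower) but not in the conductor-like model of acetonitrile.

How often such an estimate holds was counted on some computed cases of the class; for further cases it may hold less often.

The def2-SVP basis is too small for the bonds of oxidised sulfur. With the geometries unchanged, a better level, ωB97M-V/def2-TZVP, gives gas-phase reaction energies of -54.3 kcal/mol for the 4-bromophenyl member and -55.2 kcal/mol for the tert-butyl member.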